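A: In `C[C:6]1=[CH:9][C@H:7](c2ncco2)[O:4]1>>C[C:6](/[CH:9]=[CH:7]/c1ncco1)=[O:4]`, a methyl group sits on C6, a hydrogen on C9, and a hydrogen and an oxazole ring on C7, the oxazole joined through its carbon between oxygen and nitrogen. The reactant holds a four-membered ring of three carbons and one oxygen.

B: Which bonds have to change to reach the open chain?

A: O4-C7 breaks. O4-C6 rises to a double bond, C9-C7 rises to a double bond, and C6-C9 drops to a single bond. The open chain carries a ketone at C6 and keeps the methyl group there.

B: And the oxazole ring?

A: It is drawn unchanged on both sides, attached to C7 throughout.

The step drawn here, read from left to right, is a four-electron ring opening of a 2H-oxete.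

B: Three questions, then. Is there an intermediate between the two ends? How long is O4-C7 at the saddle point? And how do the other three bonds stand there?

A: The path has a single stage. The breaking bond starts with O4-C7 at 1.49 Å at the reactant end of the path, and the saddle point has O4-C7 at 1.95 Å at the transition state.

B: By bond order is meant the Wiberg bond order in the IAO basis, by charge the IAO charge, at B3LYP-D3(BJ)/def2-SVP. How far has O4-C7 come at that point?

A: The calculation has a bond order of 0.51 for O4-C7 at the transition state, and O4-C7 has made 45% of its change in bond order. Around it stand a bond order of 1.31 for O4-C6, a bond order of 1.19 for C9-C7 and a bond order of 1.51 for C6-C9.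

B: Where does that place the saddle point between reactant and product?

A: The saddle point is central.

B: Does the oxygen take up charge as its bond to C7 stretches?

A: For O4 the computed pair is a charge of -0.39 e on O4 at the reactant end of the path and a charge of -0.44 e on O4 at the transition state. For the carbon end the pair is a charge of 0.09 e on C7 at the reactant end of the path and a charge of 0.05 e on C7 at the transition state.

B: How high is the climb to that point, and does the answer depend on the functional?

A: Energies are given in electronic energy at ωB97M-V/def2-TZVP//B3LYP-D3(BJ)/def2-SVP in the gas phase, unless something else is named, and a barrier is counted from the reactant at its lowest located minimum. Keeping the structures of the saddle point and of the minima on both sides as B3LYP-D3(BJ)/def2-SVP gave them, the barrier in electronic energy above the reactant at its lowest located minimum in the gas phase is 19.1 kcal/mol at B3LYP-D3(BJ)/def2-SVP, 18.3 kcal/mol at B3LYP-D3(BJ)/6-31G(d), 26.3 kcal/mol at M06-2X/6-311+G(d,p), 23.1 kcal/mol at PBE0-D3(BJ)/def2-SVP and 24.3 kcal/mol at ωB97M-V/def2-TZVP.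

B: What happens to the barrier with a continuum around the molecule?

A: Going from the gas phase to a conductor-like polarizable continuum model of acetonitrile at B3LYP-D3(BJ)/def2-SVP, in electronic energy, lowers the barrier, counted from the reactant at its lowest located minimum, by 1.6 kcal/mol. Going from the gas phase to a conductor-like polarizable continuum model of toluene at B3LYP-D3(BJ)/def2-SVP, in electronic energy, moves the barrier, counted from the reactant at its lowest located minimum, by 0.8 kcal/mol, which counts as about the same.

B: Where does the step end?

A: The ring opening closes with a -27.7 kcal/mol reaction energy in electronic energy between the separate, relaxed molecules of the two sides at ωB97M-V/def2-TZVP//B3LYP-D3(BJ)/def2-SVP in the gas phase.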